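The step `[H]/N=[CH:1]\[C:2](C)=[C:6](\N)[O:8]C>>[H]/N=[CH:1]\[O:8]C.C[C:2]#[C:6]N` has one bond to make, C1-O8, and two to break, C2-C1 and C6-O8. In the reactant, C1 is the imine carbon and is attached to C2. C2 carries a methyl group and is double-bonded to C6, and C6 carries the amino group and, through O8, the methoxy group. The methoxy group therefore has to pass from C6 to C1. The imine fragment departs with that group on C1 as `[H]/N=[CH:1]\[O:8]C`. C2 and C6 stay joined, now by a triple bond, in `C[C:2]#[C:6]N`, with the methyl group on C2 and the amino group on C6. One molecule thus becomes two. At the saddle point the reacting atoms C1, C2, C6 and O8 form a ring of four atoms.

The saddle point and the minima on both sides were optimised at B3LYP-D3(BJ)/def2-SVP, and each other level here is a single point on those structures. B3LYP/def2-SVP shares its basis set with the geometry's own level, while M06-2X/def2-TZVP differs from it in both functional and basis set. What does going to each of these levels do to the barrier of this step? How high is the barrier at each level? And what energy separates the two ends of the path? The level is B3LYP-D3(BJ)/def2-SVP in the gas phase and the energies are given in electronic energy, unless something else is named; a barrier is counted from the minimum at the reactant end of the path. As computed for the level that shares the basis set, in electronic energy in the gas phase, the change from B3LYP-D3(BJ)/def2-SVP to B3LYP/def2-SVP//B3LYP-D3(BJ)/def2-SVP lowers the barrier, counted from the minimum at the reactant end of the path, by 1.1 kcal/mol. For the remaining level, the calculation finds that in electronic energy in the gas phase, the change from B3LYP-D3(BJ)/def2-SVP to M06-2X/def2-TZVP//B3LYP-D3(BJ)/def2-SVP raises the barrier, counted from the minimum at the reactant end of the path, by 3.3 kcal/mol. The barrier of this step belongs to a named level each time: keeping the structures of the saddle point and of the minima on both sides as B3LYP-D3(BJ)/def2-SVP gave them, the barrier in electronic energy above the minimum at the reactant end of the path in the gas phase is 82.3 kcal/mol at B3LYP-D3(BJ)/def2-SVP, 81.2 kcal/mol at B3LYP/def2-SVP and 85.6 kcal/mol at M06-2X/def2-TZVP.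

Now the two ends of the path. The calculation assigns the step a reaction energy in electronic energy between the minima at the two ends of the path at B3LYP-D3(BJ)/def2-SVP in the gas phase that comes to 33.2 kcal/mol. Next comes a reaction energy in electronic energy between the minima at the two ends of the path at B3LYP/def2-SVP//B3LYP-D3(BJ)/def2-SVP in the gas phase that comes to 31.5 kcal/mol. The third entry is a reaction energy in electronic energy between the minima at the two ends of the path at M06-2X/def2-TZVP//B3LYP-D3(BJ)/def2-SVP in the gas phase that comes to 28.6 kcal/mol.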